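`CO[c:1]1o[cH:9][cH:4][cH:5]1.C/[N:6]=[CH:2]/c1cccnc1`

What do people mean by "the barrier" of this step, when I keep seeing several numbers for it?

Start with the ring of six atoms in which the bonds change: C1, C5, C4, C9, C2 and N6. The step as drawn is `CO[c:1]1o[cH:9][cH:4][cH:5]1.C/[N:6]=[CH:2]/c1cccnc1>>CO[C@@:1]12O[C@@H:9]([CH:4]=[CH:5]1)[C@@H:2](c1cccnc1)[N:6]2C`. The step drawn here, read from left to right, is a hetero-Diels-Alder reaction of a diene with a heterodienophile.

Now read the structures in turn. In the five-membered ring on the left, C1 carries the methoxy group and sits beside the ring oxygen, as does C9. In the other molecule, N6 carries a methyl group and C2 carries the pyridine ring. Two bonds form, C9-C2 and C1-N6. C2-N6 drops to a single bond, C4-C5 rises to a double bond, and C9-C4 and C5-C1 drop to single bonds. The transition state is endo.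

So you can ask several things of this one saddle point. How high does it stand? From which starting point is that height counted? How far does the figure move when the level of theory changes? And where does the step lead?

First a convention: unless the sentence names something else, read every energy as electronic energy at ωB97M-V/def2-TZVP on geometries from B3LYP-D3(BJ)/def2-SVP in the gas phase and every barrier as measured from the separated molecules. This step then carries a 25.7 kcal/mol barrier above the separated molecules, in electronic energy at ωB97M-V/def2-TZVP//B3LYP-D3(BJ)/def2-SVP in the gas phase.

Next, the starting point. Two partners can be counted from where they lie apart or from the complex that they form, and that minimum at the reactant end of the path is a starting point of its own. From the complex, the saddle point carries a 32.7 kcal/mol barrier above the complex of the two partners, in electronic energy at ωB97M-V/def2-TZVP//B3LYP-D3(BJ)/def2-SVP in the gas phase.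

The geometries come from a level of their own, and there too the two zeros can be set side by side. Counted from the complex of the two partners the barrier in electronic energy at B3LYP-D3(BJ)/def2-SVP in the gas phase is 9.3 kcal/mol higher than counted from the separated molecules. The depth of the complex is no sharp number here: in a double-zeta basis close partners borrow each other's basis functions, and that lowers both the complex and the transition state by a few kcal/mol against the separated molecules.

Now leave the structures alone and change only the way the energy is worked out on them. Level after level on the same structures (the saddle point and the minima on both sides, from B3LYP-D3(BJ)/def2-SVP), the barrier in electronic energy above the separated molecules in the gas phase reads 23.7 kcal/mol at B3LYP-D3(BJ)/def2-SVP, 34.3 kcal/mol at B3LYP/6-31G(d), 23.1 kcal/mol at B3LYP-D3(BJ)/6-31G(d), 28.9 kcal/mol at ωB97X-D/def2-TZVP and 25.7 kcal/mol at ωB97M-V/def2-TZVP.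

The same values can also be taken one comparison at a time. In the first comparison, from B3LYP-D3(BJ)/def2-SVP to B3LYP/6-31G(d)//B3LYP-D3(BJ)/def2-SVP the barrier, counted from the separated molecules, rises by 10.6 kcal/mol; both barriers are in electronic energy in the gas phase. In the second, from B3LYP-D3(BJ)/def2-SVP to B3LYP-D3(BJ)/6-31G(d)//B3LYP-D3(BJ)/def2-SVP the barrier, counted from the separated molecules, moves by 0.6 kcal/mol: the two values count as about the same; both barriers are in electronic energy in the gas phase. In the third, from B3LYP-D3(BJ)/def2-SVP to ωB97X-D/def2-TZVP//B3LYP-D3(BJ)/def2-SVP the barrier, counted from the separated molecules, rises by 5.2 kcal/mol; both barriers are in electronic energy in the gas phase.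

What remains is the far end of the path, the bridged product. The step shows a reaction energy that comes to 11.7 kcal/mol between the minima at the two ends of the path, in electronic energy at B3LYP-D3(BJ)/def2-SVP in the gas phase. The calculation gives a reaction energy that comes to 4.3 kcal/mol between the minima at the two ends of the path, in electronic energy at ωB97M-V/def2-TZVP//B3LYP-D3(BJ)/def2-SVP in the gas phase.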